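Two bonds have to break in `COC(=O)[C:3]1=[C:5](Cl)[CH2:8][C:9](=[O:7])[CH2:4]1>>COC(=O)[C:3]([C:5](Cl)=[CH2:8])=[CH2:4].[C-:9]#[O+:7]`, namely C8-C9 and C4-C9, and none has to form between atoms that stand apart in the reactant. The reactant is a five-membered ring that holds a ketone and one ring double bond. Within that ring, C9 is the carbonyl carbon, and it sits between the methylene carbons C4 and C8. C3 carries the ester group and C5 carries the chlorine. The step drawn here, read from left to right, is a cheletropic loss of carbon monoxide from a cyclic ketone to a diene. Once C9 has left with O7, the ring is open and C4 and C8 are the two methylene ends of the diene. C8-C5 rises to a double bond, C3-C4 rises to a double bond, and C5-C3 drops to a single bond. C9-O7 ends as the bond of carbon monoxide.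

Several questions are open. How high is the saddle point on the way out of the ring? From which starting point is that height counted? How far does the number move when other levels are applied to the same geometries? Where does the step end?

A convention comes first: unless something else is named, an energy here is an electronic energy at ωB97M-V/def2-TZVP on geometries from B3LYP-D3(BJ)/def2-SVP in the gas phase, and a barrier is counted from the reactant at its lowest located minimum. The loss of carbon monoxide has to pass a 57.0 kcal/mol barrier in electronic energy above the reactant at its lowest located minimum at ωB97M-V/def2-TZVP//B3LYP-D3(BJ)/def2-SVP in the gas phase. The reactant is one molecule, so the question of separated partners falls away. The minimum at the reactant end of the path is a starting point of its own, and the calculation counts from it a 57.0 kcal/mol barrier in electronic energy above the minimum at the reactant end of the path at ωB97M-V/def2-TZVP//B3LYP-D3(BJ)/def2-SVP in the gas phase.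

The next question concerns the level of theory, with the structures held in place: with the saddle point and the minima on both sides kept as optimised at B3LYP-D3(BJ)/def2-SVP, the barrier in electronic energy above the reactant at its lowest located minimum in the gas phase comes to 55.7 kcal/mol at B3LYP-D3(BJ)/def2-SVP, 55.2 kcal/mol at B3LYP/6-31G(d), 55.0 kcal/mol at M06-2X/def2-TZVP, 63.2 kcal/mol at PBE0-D3(BJ)/def2-SVP and 57.0 kcal/mol at ωB97M-V/def2-TZVP. How far does each alternative stand from the level of the geometries? In the opening comparison, in electronic energy in the gas phase, the change from B3LYP-D3(BJ)/def2-SVP to B3LYP/6-31G(d)//B3LYP-D3(BJ)/def2-SVP moves the barrier, counted from the reactant at its lowest located minimum, by 0.5 kcal/mol, which counts as about the same. In the second comparison, in electronic energy in the gas phase, the change from B3LYP-D3(BJ)/def2-SVP to M06-2X/def2-TZVP//B3LYP-D3(BJ)/def2-SVP moves the barrier, counted from the reactant at its lowest located minimum, by 0.7 kcal/mol, which counts as about the same. In the third comparison, in electronic energy in the gas phase, the change from B3LYP-D3(BJ)/def2-SVP to PBE0-D3(BJ)/def2-SVP//B3LYP-D3(BJ)/def2-SVP raises the barrier, counted from the reactant at its lowest located minimum, by 7.5 kcal/mol.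

That leaves the end of the path. The step has a 30.4 kcal/mol reaction energy in electronic energy between the minima at the two ends of the path at B3LYP-D3(BJ)/def2-SVP in the gas phase. It also has a 25.1 kcal/mol reaction energy in electronic energy between the minima at the two ends of the path at ωB97M-V/def2-TZVP//B3LYP-D3(BJ)/def2-SVP in the gas phase.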